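`COB(OC)[C@@H]1C[C@@H:9]2[C:1](=O)[O:2][C@H:4]1[CH:7]=[CH:6]2`

Which bonds among C9, C1, O2, C4, C6 and C7 have to break, and which have to be made, in `COB(OC)[C@@H]1C[C@@H:9]2[C:1](=O)[O:2][C@H:4]1[CH:7]=[CH:6]2>>O=[C:1]=[O:2].COB(OC)[C@@H]1C[CH:9]=[CH:6][CH:7]=[CH:4]1`?

As drawn, from left to right, this step is a retro-Diels-Alder loss of carbon dioxide from the bicyclic adduct of a 2-pyrone and an alkene.

C9-C1 and C4-O2 break. No bond between two separate molecules has to form; the new bonding lies in changed orders along atoms that are already joined.

What do these bonds hold together in the reactant? In `COB(OC)[C@@H]1C[C@H:9]2[CH:6]=[CH:7][C@@H:4]1[O:2][C:1]2=O`, C9 and C4 are the bridgeheads of a bicycle, each bearing one hydrogen. Three bridges of two atoms join them. One is the cyclic ester unit, C1 and O2, with a carbonyl oxygen on C1. Another is the alkene unit C6 and C7, each with one hydrogen. The third is a methylene carbon on C9 and a methine carbon on C4.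

What else sits near the reacting atoms? That methine carbon carries a dimethoxyboryl group.

What is new in the products? C1 and O2 leave as `O=[C:1]=[O:2]`, where O2-C1 rises to a double bond and C1 bears two oxygens. The remaining carbons form the six-membered ring of `COB(OC)[C@H]1[CH:4]=[CH:7][CH:6]=[CH:9]C1`. There, C9-C6 and C7-C4 each rise to a double bond, and C6-C7 drops to a single bond.

Gas phase, electronic energies, barriers from the reactant at its lowest located minimum; the geometries come from B3LYP-D3(BJ)/def2-SVP. From B3LYP-D3(BJ)/def2-SVP to B3LYP-D3(BJ)/def2-TZVP this step's barrier goes from 30.7 kcal/mol to 29.2 kcal/mol: by -1.5 kcal/mol. That move has a median of -2.4 kcal/mol in its class (244 steps computed alike) and runs from -3.0 kcal/mol to -1.9 kcal/mol in eight of ten: this step lies over the upper end of that span. The barrier at B3LYP-D3(BJ)/def2-TZVP of a next step computed alike is estimated by its barrier at B3LYP-D3(BJ)/def2-SVP with the class's median added, give or take 0.6 kcal/mol: eight of ten or more of the counted steps lay inside. This step's own barriers, 30.7 kcal/mol at B3LYP-D3(BJ)/def2-SVP and 29.2 kcal/mol at B3LYP-D3(BJ)/def2-TZVP, differ by 1.5 kcal/mol; the class's median added gives a sum of 28.3 kcal/mol, 0.9 kcal/mol away: outside the allowance. This step is itself among the 244 steps counted. With the geometries unchanged, a better level, ωB97M-V/def2-TZVP, gives this step a barrier of 38.0 kcal/mol.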